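`C/[N+:6]([CH2-:4])=[CH:8]/C.CC(=O)O[CH:5]=[CH2:3]`

Five atoms make up the ring in which the bonds change: C8, N6, C4, C3 and C5. The drawn step has to be on the table: `C/[N+:6]([CH2-:4])=[CH:8]/C.CC(=O)O[CH:5]=[CH2:3]>>CC(=O)O[C@H:5]1[C@H:8](C)[N:6](C)[CH2:4][CH2:3]1`.

The step drawn here, read from left to right, is a 1,3-dipolar cycloaddition of an azomethine ylide to an alkene.

What can be read off the partners without any calculation? In `[CH2-:4]/[N+:6](C)=[CH:8]\C`, N6 carries a formal positive charge, a methyl group and a double bond to C8. C8 carries a methyl group of its own, and C4 is a methylene end with a formal negative charge. In `[CH2:3]=[CH:5]OC(C)=O`, C5 and C3 are joined by a double bond. C5 carries the oxygen of the acetate ester group, and C3 is a terminal methylene end.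

Now count what must differ between the two sides of the arrow. C8-C5 forms and C4-C3 forms, so two new bonds close the ring. C8-N6 drops to a single bond, and C5-C3 drops to a single bond. The product, `CC(=O)O[C@@H:5]1[CH2:3][CH2:4][N:6](C)[C@H:8]1C`, is a saturated ring of five atoms with no formal charges. It has a methyl group on N6, a methyl group on C8 and the ester oxygen on C5. The transition state treated in the calculation is the endo one.

Three things have to be known, and the drawing settles none of them. Where on the path does the transition state lie? How high is it? Do C8-C5 and C4-C3 change together or one after the other?

Any claim about energies and bonds needs its terms defined. What follows is electronic energy at B3LYP-D3(BJ)/def2-SVP in the gas phase wherever nothing else is named, with each barrier counted from the complex of the two partners. Bond orders are Wiberg bond orders in the IAO basis and charges are IAO charges.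

The place to begin is the pair of atoms at each gap, C8 with C5 and C4 with C3, near the start of the stretch. At 2% of the stretch of the path in which the bonds change the electronic energy at B3LYP-D3(BJ)/def2-SVP in the gas phase is 1.2 kcal/mol above the complex of the two partners, with C8-C5 at 2.71 Å (bond order 0.09), C4-C3 at 2.84 Å (0.10).

The top of the climb has to be located next. The transition state comes at 32% of the stretch of the path in which the bonds change, and judged by how far the bond changes have come, the transition state is early.

How high is that top? The calculation finds a barrier of 3.5 kcal/mol in electronic energy above the complex of the two partners at B3LYP-D3(BJ)/def2-SVP in the gas phase. The second level in the calculation gives a barrier of 4.8 kcal/mol in electronic energy above the complex of the two partners at ωB97M-V/def2-TZVP//B3LYP-D3(BJ)/def2-SVP in the gas phase.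

The remaining question needs the two bonds compared at that same saddle point. C4-C3 and C8-C5 are about equally far along at the transition state. A careful reader will want a second measure of this: at what place on the path has each bond reached the midpoint of its change? C8-C5 is half changed at 52% of the stretch of the path in which the bonds change, and C4-C3 is half changed at 51% of that stretch.

Does the path pause anywhere, with a second stage to reckon with? The path runs in one stage.

What do the two new bonds look like at the other end of the stretch? At 99% of the stretch of the path in which the bonds change the electronic energy at B3LYP-D3(BJ)/def2-SVP in the gas phase is 46.9 kcal/mol below the complex of the two partners, with C8-C5 at 1.67 Å (bond order 0.91), C4-C3 at 1.72 Å (0.93). At 99% of that stretch the path is not yet at its end: the energy there lies 10.2 kcal/mol above the minimum at the product end of the path. The calculation gives a reaction energy of -57.1 kcal/mol in electronic energy between the minima at the two ends of the path at B3LYP-D3(BJ)/def2-SVP in the gas phase.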